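`CC(C(N)N)[C:2](C)=[O:3].[H][H]`

On the drawn ketone, the carbonyl carbon C2 bears a methyl group on one side and, on the other, a branched carbon that carries a second methyl group and a carbon with two amino groups; the other reactant is the hydrogen molecule, Ha-Hb: `CC(C(N)N)[C:2](C)=[O:3].[H][H]>>CC(C(N)N)[CH:2](C)[OH:3]`. The bonds that change in this step: a carbon-hydrogen bond forms, a hydrogen-oxygen bond forms, a hydrogen-hydrogen bond breaks and a carbon-oxygen double bond becomes a single bond; the members of its class, steps that start from two molecules, drawn from a public data set and recomputed here, share this pattern. In the steps of one class the same bonds change and the same ones share an atom; the members have at most 9 non-hydrogen atoms. In the ketone, O3 is a carbonyl oxygen bonded to C2 alone, and C2 has three neighbours: O3, the methyl carbon and the branched carbon. Ha and Hb are bonded only to each other. The two amino groups stand on the carbon two bonds away from C2, so neither nitrogen is attached to a reacting atom. Each atom of the hydrogen molecule goes to one end of C2-O3: Hb to C2 and Ha to O3. Ha-Hb breaks and C2-O3 drops to a single bond. At the saddle point the reacting atoms C2, O3, Ha and Hb form a ring of four atoms. In the product, a secondary alcohol, the new bonds are C2-Hb and O3-Ha: C2 now has four singly bonded neighbours, and O3 is a hydroxyl oxygen bearing Ha. Gas phase, electronic energies, barriers from the separated molecules; the geometries come from B3LYP-D3(BJ)/def2-SVP. +2.6 kcal/mol: by so much this step's barrier moves from B3LYP-D3(BJ)/def2-SVP, 69.2 kcal/mol, to ωB97M-V/def2-TZVP, 71.8 kcal/mol. For that change the class's median is +2.1 kcal/mol over 44 steps computed alike; eight of ten lie between +0.9 kcal/mol and +3.1 kcal/mol; this step lies inside that span. For a next step of this class computed alike, add the class's median to its barrier at B3LYP-D3(BJ)/def2-SVP and allow 1.2 kcal/mol either way for the barrier at ωB97M-V/def2-TZVP: of the steps counted, eight of ten or more bear that out. This step itself: 69.2 kcal/mol at B3LYP-D3(BJ)/def2-SVP against 71.8 kcal/mol at ωB97M-V/def2-TZVP, 2.6 kcal/mol apart; with the median added 71.3 kcal/mol, 0.5 kcal/mol apart: within the allowance. This step belongs to the 44 steps counted.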